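`Cc1[n:1][cH:9][n:6](C)[cH:3]1`

Notes to self on the bonds that change: C3-H3 breaks and N6-H3 forms. That is the whole move as drawn, a hydrogen going from a ring carbon to the ring nitrogen next to it. The starting material is `Cc1[n:1][cH:9][n:6](C)[cH:3]1`, a five-membered ring in which N6 carries a methyl group and sits between C3 and C9. The product is `CC1=[C-:3][NH+:6](C)[CH:9]=[N:1]1`. There C3 has a formal negative charge, N6 has a formal positive charge and four bonds, and the two charged atoms are direct neighbours. N1 takes no hydrogen and keeps its place on the other side of C9.

At the saddle point C3, H3 and N6 form a three-membered ring, with H3 bridging the two atoms it moves between. The remaining named atoms, C9 and N1, lie outside that ring.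

Every structure I use here, the saddle point and the minima on both sides, was optimised at B3LYP-D3(BJ)/def2-SVP. The other levels are single points on those structures.

Questions to keep open while reading on. How high is the barrier for this hydrogen shift? How much does the number differ between these levels? What does the charge-separated product cost?

Convention for the energies: barriers are counted from the minimum at the reactant end of the path; unless something else is named they are given in electronic energy, in the gas phase, at B3LYP-D3(BJ)/def2-SVP.

For the climb, the barrier in electronic energy above the minimum at the reactant end of the path in the gas phase, always with the saddle point and the minima on both sides as optimised at B3LYP-D3(BJ)/def2-SVP, comes to 94.6 kcal/mol at B3LYP-D3(BJ)/def2-SVP, 91.8 kcal/mol at M06-2X/def2-TZVP and 90.9 kcal/mol at ωB97M-V/def2-TZVP.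

Now the differences, one level at a time. For the Minnesota-type level, set against B3LYP-D3(BJ)/def2-SVP, M06-2X/def2-TZVP//B3LYP-D3(BJ)/def2-SVP lowers the barrier, counted from the minimum at the reactant end of the path, by 2.8 kcal/mol, both in electronic energy in the gas phase. For the remaining level, set against B3LYP-D3(BJ)/def2-SVP, ωB97M-V/def2-TZVP//B3LYP-D3(BJ)/def2-SVP lowers the barrier, counted from the minimum at the reactant end of the path, by 3.7 kcal/mol, both in electronic energy in the gas phase.

Next the product end of the path. With the geometry's own level the calculation finds a reaction energy in electronic energy between the minima at the two ends of the path at B3LYP-D3(BJ)/def2-SVP in the gas phase that comes to 85.1 kcal/mol. The single points then yield a reaction energy in electronic energy between the minima at the two ends of the path at M06-2X/def2-TZVP//B3LYP-D3(BJ)/def2-SVP in the gas phase that comes to 81.1 kcal/mol. The final entry for my notes is a reaction energy in electronic energy between the minima at the two ends of the path at ωB97M-V/def2-TZVP//B3LYP-D3(BJ)/def2-SVP in the gas phase that comes to 79.9 kcal/mol.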